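Bonds to make and break in `CO/[C:6]([CH:9]=[CH2:7])=[CH:8]/[CH:2]=[C:5]=O>>CO[C:6]1=[CH:9][CH2:7][C:5](=O)[CH:2]=[CH:8]1`: C5-C7 forms, and nothing else is drawn as a bond gone outright. The step drawn here, read from left to right, is a six-electron ring closure of a dienylketene to a cyclohexa-2,4-dienone. On the left stands one open chain, a ketene at one end, with C5 as the carbon bearing the oxygen, and a vinyl group at the other, with C7 as its methylene end. On the right stands one molecule again, a six-membered ring ketone with a methoxy group. The new bond closes that ring. Along the chain, C5-C2 drops to a single bond, C2-C8 rises to a double bond, C8-C6 drops to a single bond, C6-C9 rises to a double bond and C9-C7 drops to a single bond. At the new bond, C5 carries no hydrogen and C7 carries two. The methoxy group stands on C6. Energies, geometries and harmonic frequencies alike come from B3LYP-D3(BJ)/def2-SVP, gas phase; each reaction energy is the difference between the reactant and the product, each at its lowest located minimum: what the product side has, less what the reactant side has; the class is one in which one molecule becomes another. This step's reaction energy is -27.0 kcal/mol in electronic energy and -24.9 kcal/mol with zero-point energy: a correction of +2.1 kcal/mol. With the count of molecules unchanged no vibration is won from free motion or lost to it; each vibration holds zero-point energy even at absolute zero, and the correction comes from how stiff the vibrations are on either side. Over all 14,077 computed steps in which one molecule becomes another, whatever their class, none larger than 26 non-hydrogen atoms, the corrections centre on a median of 0.0 kcal/mol, with four in five between -0.9 kcal/mol and +1.8 kcal/mol; without a class to go by, the estimate is the electronic reaction energy itself, give or take 1.8 kcal/mol. In this one class 127 steps are counted: median correction +1.8 kcal/mol, four fifths of them between +1.6 kcal/mol and +2.3 kcal/mol; this step's own correction lies inside that range. With the class known, add 1.8 kcal/mol to a further step's electronic reaction energy to get the one with zero-point energy, with a margin of 0.5 kcal/mol (how far that range reaches from its median); it is the correction's spread that the margin measures: how accurate the reaction energy is at this level is another matter. On this step the coarser rule adds nothing: -27.0 kcal/mol against -24.9 kcal/mol computed, 2.1 kcal/mol apart, outside the coarser rule's margin of 1.8 kcal/mol. With the class's median instead, -27.0 kcal/mol plus 1.8 kcal/mol makes -25.2 kcal/mol, 0.3 kcal/mol away from the computed -24.9 kcal/mol, inside the class's margin of 0.5 kcal/mol; here the class's rule comes nearer.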